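Bonds to make and break in `C[S@:6](=[O:7])[C:5]1(CC#N)CCCCC[CH2:1]1>>C[S:6][OH:7].N#CC[C:5]1=[CH:1]CCCCC1`: H1-O7 forms, H1-C1 and C5-S6 break. As drawn, from left to right, this step is a sulfoxide syn elimination. The reactant `C[S@:6](=[O:7])[C:5]1(CC#N)CCCCC[CH2:1]1` is a sulfoxide on a seven-membered carbon ring. Its sulfur, S6, is drawn as a stereocentre and carries a methyl group, the oxygen O7 and the ring carbon C5. C5 has no hydrogen: its other three partners are a cyanomethyl group, the ring carbon C1 and a ring methylene. C1 is itself a ring methylene, and H1 is one of its two hydrogens. One molecule gives two. The product `C[S:6][OH:7]` is a sulfenic acid, with O7 bonded to both S6 and the former H1; its sulfur-oxygen link is drawn single, where the reactant has it double, and S6 has no stereo mark there. The other product, `N#CC[C:5]1=[CH:1]CCCCC1`, is a cycloheptene: C1-C5 rises to a double bond, with the cyanomethyl group on C5 and one hydrogen left on C1. One level serves throughout, B3LYP-D3(BJ)/def2-SVP, and the energies are electronic; barriers are heights above the reactant at its lowest located minimum; the geometries are those optimised in the gas phase, and a solvent model enters by single-point energies on them. This step has a barrier of 19.9 kcal/mol in the gas phase and one of 20.8 kcal/mol in a conductor-like polarizable continuum model of toluene, a shift of +0.9 kcal/mol with the change of medium. Across the 127 steps counted in this class, eight of ten shifts lie from +0.4 kcal/mol to +1.6 kcal/mol, around a median of +1.1 kcal/mol; this step, itself counted, lies within that span. For a further step that belongs to this class, the estimate of the barrier in the conductor-like model of toluene is the value in the gas phase plus 1.1 kcal/mol; that estimate has a margin of 0.7 kcal/mol (so far does the span reach from its median); such a margin leaves the continuum model's own error aside; with 0.7 kcal/mol of margin on 1.1 kcal/mol, eight cases of ten share the sign of the shift, while its size runs from +0.4 kcal/mol to +1.6 kcal/mol: which way is settled, how far is not. Carried out on this step, the rule gives 19.9 kcal/mol plus 1.1 kcal/mol, that is 21.0 kcal/mol; in the conductor-like model of toluene the calculation finds 20.8 kcal/mol; the gap, 0.2 kcal/mol, lies inside the margin; without the 1.1 kcal/mol of the rule the gap is 0.9 kcal/mol. With the geometries unchanged, a better level, ωB97M-V/def2-TZVP, gives this step a gas-phase barrier of 31.3 kcal/mol.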